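The reaction as drawn is `[C:8](Cn1cc(C2(c3ccccc3NC2=O)c2cn(CC#C)c3c2cccc3)c2ccccc21)#[CH:9].[N+:1](=[N-:7])=[N:2]C1CCCCC1>>C(Cn1cc(c2ccccc12)[C@]1(c2cn(c3ccccc32)C[c:8]2[n:7][n:1][n:2](C3CCCCC3)[cH:9]2)c2ccccc2NC1=O)#C`. On the left stand two molecules. In the substrate, one carbon of an oxindole carries two indole rings, and each indole nitrogen bears a propargyl group. The labels mark one of the two alkynes: C8 is its internal carbon, joined to the methylene group, and C9 is its terminal carbon, which carries hydrogen. In the cyclohexyl azide, N2 is the nitrogen attached to the cyclohexane ring, N1 is the central nitrogen and N7 is the terminal one. On the right, C9-N2 and C8-N7 are new bonds. The product carries a new five-membered ring in place of the labelled alkyne, and the other propargyl group stands unchanged.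

As drawn, the step is a cycloaddition of an azide to a terminal alkyne that gives the 1,4-triazole.

The forecaster had the drawings, the changing bonds, the method and what was asked, but no number. The forecaster judged the alkyne essentially unactivated. It reasoned that the methylene group would give only a mild inductive pull and no conjugation. The forecaster thought the main cost would be bending the azide and the alkyne. It inferred a value for the barrier from that cost. The forecaster expected both new bonds to be long and to form nearly together. It reasoned that C9, bearing only hydrogen, could approach N2 closely. It thought N2 the more nucleophilic end of the azide. The forecaster expected C8-N7 to lag behind, with a substituent on C8 and a less basic N7. It therefore guessed a shorter C9-N2 and a longer C8-N7 in the transition structure.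

The origin of structures and energies is a neural network potential, OrbMol v2. The potential was trained to match ωB97M-V with def2-TZVPD. A small network taught on related steps at the potential's target DFT level corrected both geometries and energies. Gas-phase electronic energy is meant, measured from the complex of both partners.

The overall step comes with an energy change of -71.3 kcal/mol, from the first minimum to the last. For the climb itself, the computation returns a 25.1 kcal/mol barrier. The blind forecast of 22.0 kcal/mol for the barrier turned out 3.1 kcal/mol too low. A single arrangement and conformer of the partners was followed, and a lower one is not ruled out.

The structure of the saddle point comes next. Wiberg bond orders and charges were taken from GFN2-xTB. Among the bonds drawn in the reactants, the alkyne unit has C9-C8 with a bond order of 2.57 in the transition state, and the azide has N2-N1 with a bond order of 1.50 and N1-N7 with a bond order of 2.03. The two new bonds appear as C9-N2 with a bond order of 0.26 and C8-N7 with a bond order of 0.28.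

Distances complete the comparison. The ring of the product shows C9-N2 measuring 1.35 Å at the path's product end and C8-N7 measuring 1.35 Å at the path's product end. The optimised saddle point shows C9-N2 of length 2.13 Å. The guess of 2.08 Å for C9-N2 proved 0.05 Å too short. The other new bond comes to C8-N7 measuring 2.12 Å at the saddle point. The guess of 2.20 Å for C8-N7 lay 0.08 Å too long.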